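Study notes on one silyl shift, drawn twice. The 3-pyridyl member: `C[N:4]([C:2](c1cccnc1)=[O:6])[SiH:9](C)C>>C/[N:4]=[C:2](\c1cccnc1)[O:6][SiH:9](C)C`. The hydrogen member: `C[N:4]([CH:2]=[O:6])[SiH:9](C)C>>C/[N:4]=[CH:2]/[O:6][SiH:9](C)C`. Each of the two reactions drawn here, read from left to right, is a 1,3-shift of a silyl group from nitrogen to oxygen.

Same in both: the core of the reactant. Each reactant is a silyl amide. N4 carries a methyl group, the carbonyl carbon C2 and the silicon Si9; C2 is double-bonded to O6; Si9 carries two methyl groups and one hydrogen, and these stay on it. The reacting bonds are the same too. The Si9-O6 bond forms and the Si9-N4 bond breaks, so silicon ends up on O6. In the same step, N4-C2 rises to a double bond and C2-O6 drops to a single bond. The one change between the members is the group on C2: a hydrogen atom in the hydrogen member, a 3-pyridyl group in the 3-pyridyl member. C2 is no end of either silicon bond; it stands next to N4 and next to O6, so the group sits on the atom between the two that trade silicon. The pyridine ring has six atoms, one of them nitrogen. Another ring carbon stands between that nitrogen and the ring carbon bonded to C2. No bond of the ring changes as drawn. Each product is a silyl imidate: O6 carries the dimethylsilyl group, and N4 keeps its methyl group and is double-bonded to C2.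

A barrier means, for both members, the height above the reactant at its lowest located minimum; no structure is optimised anew in the solvent model: the geometries are the gas-phase ones; no lower barrier is named where the two lie within 1.0 kcal/mol; the kind of energy and the level stay the same throughout: electronic energy, at B3LYP-D3(BJ)/def2-SVP. The barriers in the gas phase are 14.5 kcal/mol for the 3-pyridyl member and 20.0 kcal/mol for the hydrogen member; between the two lies a gap of 5.5 kcal/mol, the 3-pyridyl member being the lower. For the 3-pyridyl member the barrier in a conductor-like polarizable continuum model of toluene is 15.0 kcal/mol, for the hydrogen member it is 19.9 kcal/mol; the 3-pyridyl member's is the lower by 4.9 kcal/mol. Set against the gas phase, the conductor-like model of toluene moves the 3-pyridyl member's barrier by +0.5 kcal/mol and the hydrogen member's by -0.1 kcal/mol; taken as the hydrogen member's barrier less the 3-pyridyl member's, the gap is +5.5 kcal/mol in the gas phase and +4.9 kcal/mol in the conductor-like model of toluene, a move of 0.6 kcal/mol. Taking the counted pairs of the class together, 244 pairs of 171 reactions, a single barrier moves by a median of 0.4 kcal/mol, the gap of a pair by a median of 0.1 kcal/mol, signs left aside; eight of ten gaps keep within 0.3 kcal/mol; 162 of the pairs have a gap that is called in the gas phase: in the conductor-like model of toluene the order is kept in 155 of these, turned round in none and too close to call in 7; this pair is among those counted. As for a further pair of this class, what the gap is in the gas phase serves as the estimate in the conductor-like model of toluene, and 0.3 kcal/mol is what eight of ten keep within; against a gap's 0.1 kcal/mol, a barrier's own median move is 0.4 kcal/mol: twice as much or more; these numbers leave aside how near the continuum model comes to the truth. With 0.6 kcal/mol, the move of this pair's gap lies beyond the 0.3 kcal/mol that eight of ten keep; the order of the two holds, with the 3-pyridyl member the lower in the gas phase as in the conductor-like model of toluene.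

How often such an estimate holds was counted on some computed cases of the class; for further cases it may hold less often.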